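Student: when someone quotes the barrier of this cycloaddition, which number do they mean?

Begin with the two molecules as drawn. In `Cl[C:6]#[N+:1][N-:7]c1ccccc1` the carbon C6 carries a chlorine atom and is triply bonded to N1, which bears the formal positive charge. N7 bears the formal negative charge and a phenyl ring. In `O=[N+]([O-])[CH:2]=[CH2:3]` the nitro group sits on C2, while C3 is a plain methylene end. To reach `O=[N+]([O-])[C@H:2]1[C:6](Cl)=[N:1][N:7](c2ccccc2)[CH2:3]1`, C6-C2 forms and N7-C3 forms. C6-N1 drops to a double bond and C2-C3 drops to a single bond. The reacting atoms make a ring of five at the transition state.

Before any number, here is how a forecaster who saw only the structures thought about it. The forecaster reasoned that no bond is broken outright and that two pi bonds are exchanged for two sigma bonds, so the step should be easy and should release energy. It reasoned that the charge-separated three-atom partner starts high in energy. The nitro group was expected to make the alkene a willing receiver of electron density, which should ease the climb. The forecaster thought that phenyl and chlorine would steady the three-atom partner, and that this would temper its reactivity and trim the energy release.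

Now a convention is needed: what follows is electronic energy at ωB97M-V/def2-TZVP on geometries from B3LYP-D3(BJ)/def2-SVP in the gas phase wherever nothing else is named, with each barrier counted from the separated molecules. With that fixed, the saddle point has a barrier in electronic energy above the separated molecules at ωB97M-V/def2-TZVP//B3LYP-D3(BJ)/def2-SVP in the gas phase that comes to -0.5 kcal/mol. On the height of the climb: the blind forecast of 7.0 kcal/mol for the barrier in electronic energy above the separated molecules at ωB97M-V/def2-TZVP//B3LYP-D3(BJ)/def2-SVP in the gas phase came out 7.5 kcal/mol too high. The product side lies at a -73.3 kcal/mol reaction energy in electronic energy between the separate, relaxed molecules of the two sides at ωB97M-V/def2-TZVP//B3LYP-D3(BJ)/def2-SVP in the gas phase. The blind forecast of -50.0 kcal/mol for the reaction energy in electronic energy between the separate, relaxed molecules of the two sides at ωB97M-V/def2-TZVP//B3LYP-D3(BJ)/def2-SVP in the gas phase came out 23.3 kcal/mol too high.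

That was one starting point of the count. The two partners also form a complex on their way in, and the same saddle point then shows a barrier in electronic energy above the complex of the two partners at ωB97M-V/def2-TZVP//B3LYP-D3(BJ)/def2-SVP in the gas phase that comes to 5.2 kcal/mol. At the level of the geometries themselves, counted from the complex of the two partners the barrier in electronic energy at B3LYP-D3(BJ)/def2-SVP in the gas phase is 7.7 kcal/mol higher than counted from the separated molecules. The depth of the complex is no sharp number here: in a double-zeta basis close partners borrow each other's basis functions, and that lowers both the complex and the transition state by a few kcal/mol against the separated molecules.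

The second thing that can be varied is the level of theory, with the geometries kept as they are. For the whole set, on the geometries optimised at B3LYP-D3(BJ)/def2-SVP, the saddle point's and those of the minima on both sides, the barrier in electronic energy above the separated molecules in the gas phase comes to -4.5 kcal/mol at B3LYP-D3(BJ)/def2-SVP, 2.9 kcal/mol at B3LYP/6-31G(d), -2.5 kcal/mol at M06-2X/6-31G(d), -1.5 kcal/mol at ωB97X-D/def2-SVP and -0.5 kcal/mol at ωB97M-V/def2-TZVP. Each can also be put as a shift against the geometry's own level. For the first alternative, in electronic energy in the gas phase, the change from B3LYP-D3(BJ)/def2-SVP to B3LYP/6-31G(d)//B3LYP-D3(BJ)/def2-SVP raises the barrier, counted from the separated molecules, by 7.3 kcal/mol. For the next, in electronic energy in the gas phase, the change from B3LYP-D3(BJ)/def2-SVP to M06-2X/6-31G(d)//B3LYP-D3(BJ)/def2-SVP raises the barrier, counted from the separated molecules, by 2.0 kcal/mol. And for the third, in electronic energy in the gas phase, the change from B3LYP-D3(BJ)/def2-SVP to ωB97X-D/def2-SVP//B3LYP-D3(BJ)/def2-SVP raises the barrier, counted from the separated molecules, by 3.0 kcal/mol.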